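`C[C@@H:8]1[O:3][CH:2]=[C:6]1OC(F)(F)F`

Which bonds have to be made and broken among O3, C2, C6 and C8 in `C[C@@H:8]1[O:3][CH:2]=[C:6]1OC(F)(F)F>>C/[CH:8]=[C:6](\OC(F)(F)F)[CH:2]=[O:3]`? The step drawn here, read from left to right, is a four-electron ring opening of a 2H-oxete.

Take the reactant. It is a four-membered ring holding one oxygen and three carbons. O3 is bonded to C2 and C8, C2 carries a hydrogen and is double-bonded to C6, and C6 is singly bonded to C8. What has to break? O3-C8 breaks, and you lose that ring bond outright. What is new on the product side? You will find no new pair of bonded atoms, only new double bonds: C6-C8 rises to a double bond, O3-C2 rises to a double bond, and C2-C6 drops to a single bond. The product is an open-chain unsaturated aldehyde, with C2, its hydrogen and O3 forming the aldehyde group on C6. And what sits at the reacting atoms? C6 bears a trifluoromethoxy group. C8 bears a methyl group and a hydrogen, and it is a stereocentre in the reactant as drawn. Across C6-C8 in the product, the methyl group is drawn cis to the trifluoromethoxy group and trans to the aldehyde group.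

Electronic energies in the gas phase are used throughout; the two levels differ in how the energy is computed, not in the structures: the geometries are those of B3LYP-D3(BJ)/def2-SVP; reaction energies are differences between the reactant and the product, each at its lowest located minimum. This step's reaction energy is -31.1 kcal/mol at B3LYP-D3(BJ)/def2-SVP and -27.8 kcal/mol at ωB97M-V/def2-TZVP: the reaction energy shifts by +3.3 kcal/mol. For this class (319 counted steps), the shift has a median of +4.3 kcal/mol, eight of ten from +2.6 kcal/mol to +5.8 kcal/mol; this step, one of those counted, lies inside that span. On a further step of the class, the estimate of the reaction energy at ωB97M-V/def2-TZVP is the value at B3LYP-D3(BJ)/def2-SVP plus 4.3 kcal/mol, with a margin of 1.7 kcal/mol (how far that span reaches from its median); the margin is on the shift between the two levels alone, not on how accurate either level is. On this step: -31.1 kcal/mol plus 4.3 kcal/mol gives -26.8 kcal/mol, where ωB97M-V/def2-TZVP gives -27.8 kcal/mol; the difference, 1.0 kcal/mol, is inside the margin.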